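As drawn in `CO[CH:1]=[C:7]=O.C1C[CH:5]=[CH:6]O1>>CO[C@H:1]1[C:7](=O)[C@@H:5]2CCO[C@H:6]12`, C1 carries a methoxy group and one hydrogen, and its neighbour C7 carries only a doubly bonded oxygen besides C1. C7 therefore stands between two double bonds, one to C1 and one to oxygen, which makes `CO[CH:1]=[C:7]=O` a ketene. The other partner, `[CH:5]1=[CH:6]OCC1`, is a five-membered ring with one oxygen and one double bond. In that ring C6 is bonded to the ring oxygen and C5 to a methylene group, and each of the two also carries one hydrogen. The two ends of the double bond C5-C6 thus bear different neighbours: oxygen on one side, carbon on the other. Which atoms end up joined can be read from the product, `CO[C@H:1]1[C:7](=O)[C@@H:5]2CCO[C@@H:6]21`. There C1 is bonded to C6, and C7 is bonded to C5. The methoxy carbon C1 and the ring-oxygen carbon C6 become neighbours, and the carbonyl carbon C7 becomes a neighbour of C5. Two bonds form, then, and each joins one partner to the other. C1 and C7 stay bonded to each other, and so do C5 and C6. No atom leaves: the product holds every atom of both partners. The carbonyl group at C7 remains as the ketone of the product, and the methoxy group stays on C1. The product as drawn is bicyclic: a four-membered ring bearing the ketone, fused along one shared bond to the five-membered ring with its oxygen. Three of its ring carbons are stereocentres as drawn. The question that remains is how high the barrier to this joining of the partners stands.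

No structure was relaxed in a solvent: each number there rests on single points at the gas-phase geometries and is set against the gas phase; energies are electronic, at B3LYP-D3(BJ)/def2-SVP, the barrier counted from the complex of the two partners; 0.5 kcal/mol or less counts as about the same. For this addition the calculation gives a barrier of 8.6 kcal/mol in the gas phase. The conductor-like model lowers the barrier by 4.1 kcal/mol in acetonitrile and lowers it by 2.2 kcal/mol in toluene. SMD lowers the barrier by 4.2 kcal/mol in acetonitrile and lowers it by 1.9 kcal/mol in toluene. The conductor-like model and SMD lie within 0.5 kcal/mol of each other in the barrier, for each solvent. The charges are IAO charges. The labelled atoms as drawn are C1, the ketene carbon with the methoxy group, C7, the carbonyl carbon, and C5 and C6, the doubly bonded ring carbons, of which C6 stands on the ring oxygen; C1-C6 and C7-C5 are the new bonds, C1-C7 drops to a single bond, and C5-C6 drops to a single bond. At the transition state the labelled atoms bear 0.13 e less charge, signs aside, than at the reactant end of the path. Take 100 steps computed alike whose labelled atoms bear over 0.10 e less charge, signs aside, at the transition state: acetonitrile in the conductor-like model lowers the barrier in 31 of them, leaves it about the same in 36 and raises it in 33; this step is among the 31 with the lower barrier; in SMD acetonitrile lowers this step's barrier.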